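`N#CC[N:8]=[N+:3]=[N-:9].CCOC(=O)C[C:6]#[CH:1]`

Across four terminal alkynes that differ in one group, how high is the barrier for addition of the azide `N#CC[N:8]=[N+:3]=[N-:9]`, and which other quantity changes along with it from member to member?

On the azide, N8 carries a methylene group that bears the cyano group, N3 is the central nitrogen and N9 is the terminal nitrogen. On the alkyne, C1 carries only a hydrogen, and C6 carries a methylene group that bears the group that varies. The ethoxycarbonyl member serves as the drawing for all four: `N#CC[N:8]=[N+:3]=[N-:9].CCOC(=O)C[C:6]#[CH:1]>>CCOC(=O)C[c:6]1[n:8](CC#N)[n:3][n:9][cH:1]1`. Two bonds form in every member, N8-C6 and N9-C1. The product carries a five-membered ring of three nitrogens and two carbons, and the two methylene groups stand on neighbouring ring atoms.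

The members differ at one place, the group on the methylene next to C6: ethoxycarbonyl in `[CH:1]#[C:6]CC(=O)OCC`, 3-pyridyl in `[CH:1]#[C:6]Cc1cccnc1`, 4-methylphenyl in `[CH:1]#[C:6]Cc1ccc(C)cc1` and oxazol-2-yl in `[CH:1]#[C:6]Cc1ncco1`. That group touches no reacting atom directly: one methylene carbon lies between it and C6. As drawn, the members fall into groups. The ethoxycarbonyl member joins this methylene through a carbonyl carbon, and the other three join it through a ring carbon. The 3-pyridyl and 4-methylphenyl members bear six-membered rings, and the oxazol-2-yl member bears a five-membered ring. Ring nitrogen stands in the 3-pyridyl and oxazol-2-yl members, and the ring of the 4-methylphenyl member holds carbon atoms alone.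

Do the barriers divide along these groups? For the energies, energies are given in electronic energy at ωB97M-V/def2-TZVP//B3LYP-D3(BJ)/def2-SVP in the gas phase and a barrier is counted from the complex of the two partners, unless something else is named. Side by side, the barrier in electronic energy above the complex of the two partners at ωB97M-V/def2-TZVP//B3LYP-D3(BJ)/def2-SVP in the gas phase for the ethoxycarbonyl member, 23.1 kcal/mol, and that for the 3-pyridyl member, 23.7 kcal/mol, are about the same. For the remaining pair, the barrier in electronic energy above the complex of the two partners at ωB97M-V/def2-TZVP//B3LYP-D3(BJ)/def2-SVP in the gas phase for the 4-methylphenyl member, 23.5 kcal/mol, and that for the oxazol-2-yl member, 22.6 kcal/mol, are about the same. Over the four members the calculation finds a range of 1.1 kcal/mol between the lowest and the highest value of the barrier in electronic energy above the complex of the two partners at ωB97M-V/def2-TZVP//B3LYP-D3(BJ)/def2-SVP in the gas phase in the series.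

Which other quantity changes from member to member along with the barrier? Take the reaction energy first. In rising order of the reaction energy in electronic energy between the minima at the two ends of the path at ωB97M-V/def2-TZVP//B3LYP-D3(BJ)/def2-SVP in the gas phase: the ethoxycarbonyl member, -70.4 kcal/mol, and the oxazol-2-yl member, -70.4 kcal/mol, about the same; the 4-methylphenyl member, -67.9 kcal/mol, and the 3-pyridyl member, -67.2 kcal/mol, about the same.

Next come the two new bonds at the transition state, and the question is how long each one is. N8-C6 at the transition state of the ethoxycarbonyl member, 2.25 Å, is longer than N9-C1, 2.11 Å, and N8-C6 at the transition state of the 3-pyridyl member, 2.28 Å, is longer than N9-C1, 2.08 Å. N8-C6 at the transition state of the 4-methylphenyl member, 2.28 Å, is longer than N9-C1, 2.07 Å, and N8-C6 at the transition state of the oxazol-2-yl member, 2.22 Å, is longer than N9-C1, 2.15 Å.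

How far has each bond come in terms of bond order? Bond orders are Wiberg bond orders in the IAO basis, at B3LYP-D3(BJ)/def2-SVP. Along the path, the transition state is early in all four members. N8-C6 stands at 20% of its change in bond order at the transition state of the ethoxycarbonyl member, and N9-C1 stands at 24% of its change in bond order. N8-C6 stands at 20% of its change in bond order at the transition state of the 3-pyridyl member, and N9-C1 stands at 26% of its change in bond order. N8-C6 stands at 19% of its change in bond order at the transition state of the 4-methylphenyl member, and N9-C1 stands at 26% of its change in bond order. N8-C6 stands at 21% of its change in bond order at the transition state of the oxazol-2-yl member, and N9-C1 stands at 23% of its change in bond order. At the transition state of the oxazol-2-yl member, N9-C1 and N8-C6 are about equally far along.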